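`[Pd+:1]<-1<-2(<-[CH2:5]=[CH:4]1C(=O)OC)(<-[P:2](C)(C)CC[P:6]2(C)C)[c:3]1cc(F)c2nc(NC(=O)[C@@H]3CC(C)(C)C[C@H](C)C3)sc2c1`

Next to Pd1 sit P2 and P6 with their methyl groups, the ring carbon C3, and the alkene C4-C5, whose C4 carries a methyl ester. We put the step on the board: `[Pd+:1]<-1<-2(<-[CH2:5]=[CH:4]1C(=O)OC)(<-[P:2](C)(C)CC[P:6]2(C)C)[c:3]1cc(F)c2nc(NC(=O)[C@@H]3CC(C)(C)C[C@H](C)C3)sc2c1>>[Pd+:1]<-1<-2<-3([C@H:4]([CH2:5][c:3]42cc(c2c(sc(n2)NC(=O)[C@@H]2CC(C[C@@H](C2)C)(C)C)[cH]14)F)C(OC)=O)<-[P:6](C)(CC[P:2]3(C)C)C`. Both geometries and energies were taken from a neural network potential named OrbMol v2. An arrow in the drawing marks a ligand atom that lends electrons to the metal, and neighbouring carbons with arrows are held side-on as one unit. What happens here is the shift of an aryl carbon from cationic palladium to a bound alkene. As drawn, C3-C5 forms, Pd1-C5 breaks, C4-C5 drops to a single bond, Pd1-C4 becomes a σ bond and Pd1-C3 loosens. This is a single step of the cycle, from a complex taken as formed. In the starting complex Pd1 holds bis(dimethylphosphino)ethane. Its ethane bridge, P2, P6 and Pd1 make up a five-membered ring. C3 belongs to the benzene ring of a benzothiazole, which also bears a fluorine, and the thiazole ring holds an amide that leads to a methylated cyclohexane. The system carries a single positive charge, with no counterion. In the end drawing, C4 holds Pd1, the ester, C5 and a hydrogen, while C5 is a methylene between C4 and C3.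

The drawing leaves us some questions. Does the alkene have to turn before C3 can reach C5? The alkene starts in the plane of the other ligands, so no turn from an upright form is in the barrier. What stands opposite the carbons on Pd1? On Pd1, C3 lies opposite P2 at the start and C4 opposite P6 at the end; forms with the ligands rearranged were left out. Where does the aryl ring go once C3-C5 exists? The ring that moved stays on Pd1 at the end, side-on through C3 and its neighbour.

Now we walk through the three points. At the top C3-C5 reads 2.08 Å; it is 2.65 Å at the outset and 1.52 Å at the finish. At the outset C4-C5 is 1.36 Å, at the top 1.42 Å, at the finish 1.53 Å. Pd1-C3 moves from 2.07 Å at the outset to 2.13 Å at the top, and the angle C3-Pd1-C4 is 107° at the outset and 92° at the top. Pd1-C5 goes from 2.34 Å through 2.32 Å at the top to 2.74 Å, and Pd1-C4 is 2.14 Å at the top and 2.09 Å at the finish. At the outset Pd1-P2 is 2.36 Å, at the top 2.29 Å, at the finish 2.25 Å, and Pd1-P6 is 2.26 Å at the outset, 2.29 Å at the top and 2.36 Å at the finish.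

OrbMol v2 approximates ωB97M-V/def2-TZVPD; a small network trained at this level on like steps corrected its electronic energies. We turn to the energies. The scale is gas-phase electronic energy, from the first minimum, except where stated. The board now gets a barrier that comes to 6.1 kcal/mol in electronic energy. A single initial conformer stands behind the barrier. Beside it we write a free energy barrier of 6.2 kcal/mol at 298 K and one atmosphere (low modes treated after Grimme). The correction enters the electronic energy only, and the thermal terms are the potential's own. The second minimum sits 24.4 kcal/mol below the first in electronic energy, and in free energy at 298 K the end lies at -22.8 kcal/mol against the start.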